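At the reactant end of the path lie two partners, `[O-][N+]#Cc1ccccc1Cl` and `C#CC1CC1`, and the whole change reads `Clc1ccccc1[C:4]#[N+:6][O-:1].C1CC1[C:3]#[CH:5]>>Clc1ccccc1-[c:4]1[n:6][o:1][c:3](C2CC2)[cH:5]1`. As drawn, from left to right, this step is a 1,3-dipolar cycloaddition of a nitrile oxide to an alkyne. In the nitrile oxide a chain of three atoms runs from C4 through N6 to O1: C4 is triply bonded to N6, N6 carries the formal positive charge and O1 carries the formal negative charge. C4 also holds a benzene ring, whose chlorine sits on the ring carbon next to the one bonded to C4. In the alkyne, C3 and C5 share the triple bond; C3 bears the cyclopropyl group and C5 bears a hydrogen.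

Two bonds must form, C4-C5 and O1-C3, and every atom of both partners stays in the drawn product. C4 joins C5 and O1 joins C3, so a ring closes that runs through O1, N6, C4, C5 and C3. In `Clc1ccccc1-[c:4]1[cH:5][c:3](C2CC2)[o:1][n:6]1` this ring of five atoms carries the chlorophenyl group on C4, the cyclopropyl group on C3 and the hydrogen on C5. The links N6-O1, C4-N6 and C5-C3 remain in the ring as drawn.

For what comes next, unless something else is named, an energy here is an electronic energy at B3LYP-D3(BJ)/def2-SVP in the gas phase and a barrier is counted from the complex of the two partners. Charges are IAO charges and bond orders are Wiberg bond orders in the IAO basis.

Where does the transition state lie? 22% of the stretch of the path in which the bonds change lies before the transition state. At that place attention goes to C4-C5 and O1-C3: 22% into the stretch of the path in which the bonds change, the electronic energy at B3LYP-D3(BJ)/def2-SVP in the gas phase stands at 18.3 kcal/mol above the complex of the two partners; C4-C5 is 2.19 Å long (bond order 0.28), O1-C3 is 2.42 Å long (0.17).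

How high is the climb to the transition state? The calculation gives an 18.3 kcal/mol barrier above the complex of the two partners, in electronic energy at B3LYP-D3(BJ)/def2-SVP in the gas phase. Beside it stands a 20.9 kcal/mol barrier above the complex of the two partners, in electronic energy at ωB97M-V/def2-TZVP//B3LYP-D3(BJ)/def2-SVP in the gas phase.

Is the transition state early or late? At the transition state the two forming bonds stand, on average, at 19% of their change in bond order; under 40% counts as early and over 60% as late, so it is early; the per cent of the stretch measures something else, the place on the way.

Do C4-C5 and O1-C3 change together or one after the other? Along the path O1-C3 lags behind C4-C5. For the two new bonds, C4-C5 reaches half of its change at 40% of the stretch of the path in which the bonds change, and O1-C3 reaches half of its change at 59% of that stretch. Along the path the bonds change in one stage.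

Next come C4-C5 and O1-C3 once more: 74% into the stretch of the path in which the bonds change, the electronic energy at B3LYP-D3(BJ)/def2-SVP in the gas phase stands at 26.5 kcal/mol below the complex of the two partners; C4-C5 is 1.54 Å long (bond order 1.06), O1-C3 is 1.85 Å long (0.74). From the point at 74% of that stretch the energy has 44.1 kcal/mol yet to fall to the minimum at the product end of the path. The step has a reaction energy of -70.6 kcal/mol between the minima at the two ends of the path, in electronic energy at B3LYP-D3(BJ)/def2-SVP in the gas phase.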